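What has to happen to the bonds in `C=[C:2]1[C:4](=O)[NH:7][CH:9]1C>>[H]/[N:7]=[CH:9]\C.C=[C:2]=[C:4]=O`, and what barrier comes with it?

Let us name them: C9-C2 and N7-C4 have to break, while C4-C2 and C9-N7 each rise to a double bond.

Sorted by what happens to the bonds, this step stands with steps that start from one molecule, from two public data sets, recomputed at one level, in which likewise a carbon-carbon bond breaks, a carbon-nitrogen bond breaks, a carbon-carbon single bond becomes a double bond and a carbon-nitrogen single bond becomes a double bond.

For the class it counts which bonds change and which of them share an atom, nothing else in the molecule; no member has more than 9 non-hydrogen atoms.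

The reactant, `C=[C:2]1[C:4](=O)[NH:7][CH:9]1C`, is a four-membered cyclic amide whose ring holds C2, C4, N7 and C9 in that order. C4 is the carbonyl carbon and carries a double bond to oxygen. N7 carries one hydrogen. C9 carries one hydrogen and a methyl group. C2 carries no hydrogen and bears a double bond outside the ring to a methylene end. The two breaking bonds are ring bonds on opposite sides of the ring, and the ring splits into two fragments of two ring atoms each. The fragment with N7 and C9 is the imine `[H]/[N:7]=[CH:9]\C`: N7 now bears one hydrogen and a double bond to C9, and C9 bears one hydrogen and the methyl group. The fragment with C2 and C4 is `C=[C:2]=[C:4]=O`, a chain of four heavy atoms joined by three double bonds: C2 now has a double bond on each side, and C4 has double bonds to C2 and to oxygen.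

The two barriers are taken from the minimum at the reactant end of the path; one level serves throughout, B3LYP-D3(BJ)/def2-SVP in the gas phase, for geometries and harmonic frequencies too; in this class one molecule passes through the saddle point.

Vibrations keep half a quantum each even at absolute zero: the zero-point energy; its change on the way to the saddle point goes into the barrier.

This step's barrier is 71.2 kcal/mol in electronic energy and 68.2 kcal/mol with zero-point energy: a correction of -3.0 kcal/mol.

77 steps counted for the class: a median correction of -3.1 kcal/mol, four in five between -3.9 kcal/mol and -1.9 kcal/mol; this step's correction lies inside that range.

With only the electronic barrier of a further step in hand: take off 3.1 kcal/mol, keep 1.2 kcal/mol as margin; at least four of five counted steps lay inside.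

On this step the rule predicts 68.1 kcal/mol, the calculation finds 68.2 kcal/mol, 0.1 kcal/mol away, inside the margin.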